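Let us put up what the forecaster could see, and what not. It had the two reactants, `O[CH:2]=[CH2:9]` and `[H]/N=[C:4](/C)[N:8](C)C`, the product `[H]/N=[C:4](/C)[CH:2](O)[CH2:9][N:8](C)C`, and the list of bonds that change. It had no geometry and no energy.

We read the drawings ourselves for a moment. In the reactant, N8 carries two methyl groups and is bonded to C4, which also carries a methyl group and the imine nitrogen. In the other reactant, C2 carries the hydroxyl group and is doubly bonded to the methylene carbon C9. In the product, C4 is bonded to C2 and N8 to C9. So C4-C2 forms, N8-C9 forms, N8-C4 breaks, and C2-C9 drops to a single bond. The four reacting atoms make a ring of four at the transition state.

Now the forecast. The forecaster reasoned that a four-membered transition state would have poor orbital overlap, so a high barrier was expected. It thought that conjugation within the amidine would strengthen the bond from C4 to N8, and that this extra bonding would have to be given up at the saddle point. The forecaster argued that the polarity would be mismatched: the nucleophilic carbon of the enol should be C9, which would have to take the nitrogen, while the electrophilic C4 would have to bond to the carbon bearing the oxygen. It expected some relief from the lone pair on N8, which could begin to bond to C9 while releasing C4. The forecaster assumed that counting from separate reactants would take a little off the barrier.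

On position, the forecaster reasoned that the new sigma bonds would be paid for in part by lost conjugation on both reactants, so the step should be only mildly exothermic. From that it inferred a saddle point that would be neither early nor late. For the geometry, the forecaster pictured the breaking bond from N8 to C4 as strongly stretched, and it expected the forming bond from N8 to C9 to be still long. The nitrogen would then sit between its two carbon partners.

The energies are electronic energies at B3LYP-D3/TZVP in the gas phase, each side as the set optimised it, each molecule on its own: the energies and the saddle point come from the RGD1 data set, which assigned the saddle point to this reaction with a trained classifier and reports no path followed from it at a DFT level. Ours are the bond orders (Wiberg, IAO basis) and the IAO charges, at B3LYP-D3(BJ)/def2-SVP on the set's geometries.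

We begin with the nitrogen and its new partner. The optimised saddle point has N8-C9 at 1.92 Å at the transition state. The forecast of 2.10 Å for N8-C9 came out 0.18 Å too long. Next we turn to the bond that N8 gives up, and here the structure shows N8-C4 at 1.58 Å. For this breaking bond, the forecast of 2.20 Å for N8-C4 came out 0.62 Å too long. The carbon-carbon contact completes the ring, with C4-C2 at 1.98 Å.

How far has each bond changed in this one picture? In the bond orders, C4-C2 stands at 46% of its change in bond order, and N8-C9 stands at 47% of its change in bond order. For the bond that breaks, N8-C4 stands at 30% of its change in bond order. Within the former double bond we find a bond order of 1.27 for C2-C9. Over the set, on average the three forming and breaking bonds stand at 41% of their change in bond order. As to where that places the saddle point, the blind forecast that the transition state would be central holds: the transition state is central.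

Now the energies. The two sides of the reaction differ by a reaction energy that comes to -13.7 kcal/mol. For the way back the calculation gives a reverse barrier of 71.9 kcal/mol above the product. In the forward direction we have a 58.2 kcal/mol barrier above the separate reactants. On that height, the blind forecast of 75.0 kcal/mol for the barrier came out 16.8 kcal/mol too high.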